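The groups at the reacting atoms can be read off the reaction as drawn, `NC(=O)[C:5](CCCC/[CH:6]=[CH:2]/[CH:4]=[CH2:8])=[CH2:1]>>NC(=O)[C@:5]12CCCC[C@H:6]1[CH:2]=[CH:4][CH2:8][CH2:1]2`. The step drawn here, read from left to right, is an intramolecular Diels-Alder reaction. C5 holds no hydrogen: it carries the carboxamide group, one end of a tether and a double bond to C1. The carbonyl carbon of the amide group is bonded directly to C5, and the amide nitrogen carries two hydrogens. C1 is the methylene end of that double bond and bears only its two hydrogens. The tether is a chain of four methylene groups, and its other end stands on C6. C6 carries one hydrogen and is doubly bonded to C2. C2 is joined by a single bond to C4, and C4 is doubly bonded to C8, a second methylene end. C2 and C4 each carry one hydrogen. The four carbons C6, C2, C4 and C8 thus make up the diene, with the tether as its one substituent, on C6. C5 and C1 are the two carbons of the dienophile. Both partners lie in one molecule, so reactant and product are isomers. Two bonds form: C8-C1 joins the two methylene ends, and C6-C5 joins the two carbons that carry the tether. Four bonds change in order. C1-C5 drops to a single bond, C8-C4 drops to a single bond and C2-C6 drops to a single bond, while C4-C2 rises to a double bond. The product has two six-membered rings that share the new bond C6-C5: one runs through C5, C6, C2, C4, C8 and C1, the other through C5, C6 and the four tether carbons. The one double bond left in the carbon skeleton lies between C2 and C4. C5 is now a quaternary carbon, bonded to the amide group, C1, C6 and a tether carbon. C6 keeps its one hydrogen, and both carbons are drawn as stereocentres. Counted from the minimum at the reactant end of the path, the energies are electronic, at B3LYP-D3(BJ)/def2-SVP in the gas phase; how far a bond has come is measured by the share made of its change in Wiberg bond order from end to end of the path. 17.3 kcal/mol is the barrier, -34.2 kcal/mol the reaction energy. The saddle point in numbers: C8-C1 2.15 Å (bond order 0.42) and C6-C5 2.50 Å (bond order 0.24). There the two forming bonds have come 33% of their way on the mean; in its class, 166 steps computed alike, the median is 35% and eight of ten lie between 33% and 38%: this step lies at the lower edge of that span, within a point of its end. Halved at the median of their reaction energies, -36.3 kcal/mol, these steps show a median of 34% at the saddle points of the more downhill half and of 37% in the other half: in this class the bonds have come less far at the saddle points of the more downhill steps; this step is of the less downhill half. Beside two other classes computed alike, from the most downhill on, each with its median reaction energy and the median of how far the bonds have come at its saddle points: this step's own class, 166 steps: -36.3 kcal/mol, 35%; 142 steps of the kind a loss of carbon dioxide from a beta-lactone ([2+2] cycloreversion to an alkene): -14.7 kcal/mol, 59%; 632 steps of the kind an electrocyclic ring opening of a cyclobutenone to a vinylketene: -1.5 kcal/mol, 59%. A next step of this step's class has 3 points to allow for around the class's median: eight of ten or more of its steps keep within that; less far the more downhill that next step is.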